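The bonds to be made and broken are read from the labelled drawing: `C[n:1]1[n:9][n:5][c:7](-c2ccc(-c3ccccc3)cc2)[n:4]1>>C[N-:1][N+:4]#[C:7]c1ccc(-c2ccccc2)cc1.[N:9]#[N:5]`. The step drawn here, read from left to right, is a loss of dinitrogen from a 2-substituted tetrazole to a nitrile imine. C7-N5 and N1-N9 are the two bonds that break, and no bond forms between a new pair of atoms. The molecule on the left is built on a five-membered ring of four nitrogens and one carbon, and it carries no formal charge. Its ring atoms run N1, N9, N5, C7, N4 and close back onto N1. N1 carries a methyl group. C7, the one ring carbon, carries a biphenyl group: a benzene ring bound to C7, with a second benzene ring at its para position. N9 and N5 carry no substituent, and they are bonded to each other. Loss of C7-N5 and N1-N9 cuts these two nitrogens out of the ring as one unit. That unit is the product without carbon, dinitrogen, in which N9-N5 rises to a triple bond, and each of its two atoms has one neighbour where it had two in the ring. The other product is an open chain: methyl group, N1, N4, C7, biphenyl group. In this chain, C7-N4 rises to a triple bond. C7 has two neighbours here, N4 and the biphenyl carbon, where it had three in the ring. N1 has two neighbours, the methyl carbon and N4, and bears a formal negative charge. N4 bears a formal positive charge, and the two charges cancel in the neutral chain molecule. The geometries come from B3LYP-D3(BJ)/def2-SVP and stay the same at both levels; the energies are electronic, in the gas phase; reaction energies are differences between the separate, relaxed molecules of the two sides. For this step the calculation gives a reaction energy of 25.3 kcal/mol at M06-2X/def2-TZVP and of 28.5 kcal/mol at ωB97M-V/def2-TZVP, a shift of +3.2 kcal/mol. Among the 274 steps counted for this class, the shift has its median at +3.6 kcal/mol; +3.0 kcal/mol to +5.4 kcal/mol holds eight of ten; this step, one of those counted, lies inside that span. With a further step of this class in hand, the estimate of the reaction energy at ωB97M-V/def2-TZVP is the value at M06-2X/def2-TZVP plus 3.6 kcal/mol, give or take 1.8 kcal/mol, as far as that span reaches from the median; such a margin covers the move from one level to the other and says nothing of the error left at the second. Worked on this step, 25.3 kcal/mol plus 3.6 kcal/mol makes 28.9 kcal/mol; at ωB97M-V/def2-TZVP the calculation gives 28.5 kcal/mol, 0.4 kcal/mol away, inside the margin.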